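Start at the reactant end of the path, with every bond still as drawn on the left: `CO[C:8]1=[C:5](C)[C@H:10]2[CH:4]=[C:1](C(F)(F)F)[C@@H:11]1[C:2](=O)[O:7]2>>O=[C:2]=[O:7].CO[c:8]1[cH:11][c:1](C(F)(F)F)[cH:4][cH:10][c:5]1C`. The step drawn here, read from left to right, is a retro-Diels-Alder loss of carbon dioxide from the bicyclic adduct of a 2-pyrone and an alkyne. Notes for later, reading the left side atom by atom. It is one molecule. Its core is a six-membered carbon ring that runs C8, C5, C10, C4, C1, C11 and back to C8, with double bonds drawn at C8-C5 and C1-C4. C10 and C11 are the two bridgeheads, three bonds apart around the ring in either direction, and each carries one hydrogen. A two-atom bridge spans them: C11 is bonded to the carbonyl carbon C2, C2 to the bridge oxygen O7, and O7 to C10. C2 also carries its doubly bonded oxygen.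

Now the groups at these atoms. C8 bears a methoxy group and C5 a methyl group, on the two ends of one double bond. C1 bears a trifluoromethyl group, and C4, its partner in the other double bond, carries a hydrogen and no other group. Worth keeping straight: bridgehead C11 has the trifluoromethyl-bearing C1 on one side and the methoxy-bearing C8 on the other, while bridgehead C10 has the methyl-bearing C5 on one side and the unsubstituted C4 on the other. The carbonyl end of the bridge sits on C11, the oxygen end on C10.

The right side is two molecules. C2, O7 and the carbonyl oxygen leave as carbon dioxide. The six ring carbons stay joined in the same sequence and make a benzene ring, with the methoxy group on C8, the methyl group on C5 and the trifluoromethyl group on C1, and with hydrogens on C11, C4 and C10.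

The bond changes, read from the two sides. Two bonds break, C11-C2 and C10-O7, and no bond forms between atoms that were apart. The bridge is gone once both have broken. O7-C2 rises to a double bond in carbon dioxide. In the ring, C11-C1, C11-C8, C4-C10 and C10-C5 gain double-bond character, and C1-C4 and C8-C5 give up some of theirs.

Counted from the minimum at the reactant end of the path, the energies are electronic, at B3LYP-D3(BJ)/def2-SVP in the gas phase; how far a bond has come is measured by the share made of its change in Wiberg bond order from end to end of the path. 12.2 kcal/mol is the barrier, -54.9 kcal/mol the reaction energy. At the saddle point C11-C2 measures 1.69 Å (bond order 0.72) and C10-O7 measures 1.93 Å (bond order 0.45). On the mean the two breaking bonds have come 35% of their way at the saddle point; the 372 steps of its class computed alike show a median of 39%, eight of ten between 36% and 41%: this step lies at the lower edge of that span, within a point of its end. Up to a reaction energy of -53.4 kcal/mol, their median, these steps make up the more downhill half, with saddle points at a median of 39%; the other half at 39%: within a point of each other: in this class the two halves do not part; this step is of the more downhill half. Three classes computed alike, in the order of their median reaction energies, each with that median and with the median of how far the bonds have come at its saddle points: this step's class, 372 steps: -53.4 kcal/mol, 39%; a 1,3-dipolar cycloaddition of a nitrile oxide to an alkene, 1,493 steps: -34.6 kcal/mol, 26%; a [1,5]-sigmatropic shift of an acyl group around a cyclopentadiene ring, 184 steps: -2.7 kcal/mol, 49%. Of every 100 steps of this step's class 0 have the bond in C11-C2's place further along at the saddle point, 83 the one in C10-O7's place, and in 17 the two are level or no call can be made; in this step C10-O7 is the further along. On a next step of this step's class allow for 3 points to either side of the class's median: eight of ten or more of its steps lie within that. At the more reliable ωB97M-V/def2-TZVP the median reaction energy for the 1,3-dipolar cycloaddition of a nitrile oxide to an alkene would be about -45 kcal/mol in place of -34.6 kcal/mol.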